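At the reactant end of the path, before any bond has started to change, the step is drawn as `C/[N:5]=[N+:2](\C)[N-:3]C.C1[CH:4]=[CH:8]1>>C[N:5]1[N:2](C)[N:3](C)[C@H:8]2C[C@@H:4]12`. The left side holds two molecules: the azimine `C/N=[N+](\C)[N-]C` and cyclopropene `C1=CC1`. As drawn, from left to right, this step is a 1,3-dipolar cycloaddition of an azimine to an alkene.

What does the azimine bring to the reacting atoms? It is a chain of three nitrogen atoms, N5, N2 and N3 in that order. N5 is joined to N2 by a double bond, and N2 is joined to N3 by a single bond. The formal positive charge stands on N2, the central atom, and the formal negative charge on N3. Each of the three nitrogen atoms bears one methyl group, so a methyl group sits on every atom of the chain, at both ends and in the middle.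

What does the alkene bring? Its double bond joins C4 and C8, and these two atoms lie in a three-membered ring whose third corner is a methylene carbon. Each of C4 and C8 bears one hydrogen and is bonded to that methylene group. The double bond carries no other substituent.

Which bonds are made? The two ends of the nitrogen chain each take up one alkene carbon. N5-C4 forms, and N3-C8 forms. These are the two new bonds of the step.

What happens to the bonds already there? N5-N2 drops to a single bond, and C4-C8 drops to a single bond. As drawn, nothing breaks. N2-N3 is drawn as a single bond on both sides of the arrow.

What stands at the product end? The drawn product carries no formal charges. A five-membered ring of N5, N2, N3, C8 and C4 shares the C4-C8 bond with the three-membered ring, and the methylene carbon stays the third corner of that small ring. All three methyl groups stay on their nitrogen atoms, and C4 and C8 each keep their hydrogen.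

What shape does the step pass through? At the saddle point the reacting atoms form a ring of five atoms, and the transition state is exo.

Energies are electronic, at B3LYP-D3(BJ)/def2-SVP in the gas phase, counted from the complex of the two partners; how far a bond has come means the share made of its change in Wiberg bond order between the path's two ends. 14.2 kcal/mol up to the saddle point, -45.6 kcal/mol from end to end of the path. The saddle point in numbers: N5-C4 2.18 Å (bond order 0.33) and N3-C8 2.33 Å (bond order 0.28). The 45 steps of its class, computed alike, have a median of 39% for how far the two forming bonds have come at the saddle point, and eight of ten lie between 35% and 41%; here it is 30% on the mean: this step lies under the lower end of that span. These steps split at their median reaction energy, -26.9 kcal/mol: the more downhill half has its saddle points at a median of 38%, the other half at 40%: in this class the bonds have come less far at the saddle points of the more downhill steps; this step is of the more downhill half. Three classes computed alike, in the order of their median reaction energies, each with that median and with the median of how far the bonds have come at its saddle points: 120 steps of the kind a 1,3-dipolar cycloaddition of an azomethine imine to an alkene: -37.5 kcal/mol, 31%; this step's own class, 45 steps: -26.9 kcal/mol, 39%; 508 steps of the kind a [1,5]-sigmatropic hydrogen shift: -3.4 kcal/mol, 49%. Eight of ten or more of the steps of this step's class keep within 4 points of its median; allow for as much on a next step of the class; less far the more downhill that next step is.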